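A: Two bonds have to break in `O=[S:4]1(=O)[CH2:5][CH:8]=[CH:2][C@@H:7]1OC(F)(F)F>>O=[S:4]=O.FC(F)(F)O/[CH:7]=[CH:2]\[CH:8]=[CH2:5]`: C5-S4 and C7-S4.

B: And which have to be made?

A: No new link joins atoms that were apart. C5-C8 rises to a double bond, C2-C7 rises to a double bond, and C8-C2 drops to a single bond.

B: Walk me round the ring as drawn.

A: It has five atoms: S4, C5, C8, C2 and C7. S4 carries two oxygens, C5 is a methylene end, and C8 and C2 are the two alkene carbons. C7 carries one hydrogen and the trifluoromethoxy group, and it is the stereocentre.

B: So the two bonds at S4 are unlike as drawn?

A: Yes. C5-S4 ends at the methylene carbon, and C7-S4 ends at the carbon that bears the trifluoromethoxy group.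

B: What becomes of the sulfur?

A: S4 leaves with both its oxygens as `O=S=O`. The four carbons stay in one chain, in the order C5, C8, C2, C7, and that chain is the diene `C=C/C=C\OC(F)(F)F`.

B: And the stereocentre at C7?

A: It is gone. In the diene C7 is a doubly bonded carbon with one hydrogen and the trifluoromethoxy group, and as drawn the oxygen and C8 stand cis across C2-C7.

B: Does anything enter from outside?

A: Nothing does: one ring gives two molecules, and the atoms balance.

B: Then what does it cost to reach the saddle point between the ring and the two products?

A: No structure was relaxed in a solvent: each number there rests on single points at the gas-phase geometries and is set against the gas phase; energies are electronic, at B3LYP-D3(BJ)/def2-SVP, the barrier counted from the minimum at the reactant end of the path; 0.5 kcal/mol or less counts as about the same. The calculation finds a barrier of 18.3 kcal/mol in the gas phase for this loss of S4.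

B: In the conductor-like model acetonitrile raises the barrier by 1.6 kcal/mol and toluene raises it by 0.9 kcal/mol.

A: In SMD acetonitrile raises the barrier by 1.6 kcal/mol and toluene raises it by 0.8 kcal/mol.

B: Which of the two continuum models is used, the conductor-like one or SMD, moves the barrier by no more than 0.5 kcal/mol for either solvent.

A: The charges are IAO charges.

B: The labelled atoms are S4, C5, C8, C2 and C7 of the ring as drawn, where C5-S4 and C7-S4 break, C5-C8 rises to a double bond, C2-C7 rises to a double bond and C8-C2 drops to a single bond.

A: Signs aside, the labelled atoms bear 0.51 e less charge at the transition state than at the reactant end of the path. Of every 100 steps computed alike whose labelled atoms bear over 0.10 e less charge, signs aside, at the transition state, acetonitrile in the conductor-like model lowers the barrier in 31, leaves it about the same in 36 and raises it in 33: this step is one of the 33 with the higher barrier; in SMD acetonitrile raises this step's barrier. This step's gas-phase barrier is better taken from ωB97M-V/def2-TZVP, which on the same geometries gives 32.4 kcal/mol.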